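Look at the step as drawn, `COC(=O)c1ccc([C@@H:6]2[CH:10]=[CH:7][CH2:11][CH:9]=[CH:8]2)cc1>>COC(=O)c1ccc(-[c:6]2[cH:10][cH:7][cH:11][cH:9][cH:8]2)cc1.[H][H]`, and ask what sits on the reacting atoms. As drawn, from left to right, this step is a loss of dihydrogen from a cyclohexa-1,4-diene to an arene.

So what do the two ring carbons that give up hydrogen carry? C6 bears one hydrogen, H6, and one substituent, a benzene ring. That benzene ring has a methyl ester group on the carbon opposite the one joined to C6. And C11? It is a methylene carbon: it bears H11 and a second hydrogen, and no substituent. That second hydrogen stays on C11 in the product.

What stands next to these two carbons? Trace the central ring of the reactant and you meet six atoms, in this order: C6, C10, C7, C11, C9, C8. You can see that C6 and C11 stand opposite each other. C10 and C8 are the neighbours of C6, and C7 and C9 are the neighbours of C11. Each of these four is an alkene carbon with one hydrogen and nothing else. The two double bonds of the ring are C10-C7 and C9-C8. The benzene ring on C6 is the only substituent on this central ring.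

Now, what has to change? Two bonds break, H6-C6 and C11-H11. One bond forms, H6-H11, and it makes the dihydrogen molecule `[H][H]`. So the two hydrogens that leave start on opposite carbons of the ring and end up bonded to each other.

What becomes of the ring? C6-C10, C6-C8, C7-C11 and C11-C9 gain double-bond character. C10-C7 and C9-C8 are ring bonds of the new benzene ring in the product, `COC(=O)c1ccc(-[c:6]2[cH:10][cH:7][cH:11][cH:9][cH:8]2)cc1`. There you have two benzene rings joined through C6, one with the methyl ester group and one with no other substituent. The bond from C6 to the ester-bearing ring is absent from the list of bonds that break, and the ester group stands as drawn on both sides.

How far have H6-H11, H6-C6 and C11-H11 come at the saddle point of this step?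

A bond's progress is the share made of its change in Wiberg bond order from end to end of the path; the energies, electronic, in the gas phase, at B3LYP-D3(BJ)/def2-SVP, count from the minimum at the reactant end of the path. The step has a barrier of 45.2 kcal/mol and a reaction energy of -6.5 kcal/mol. The saddle point has H6-H11 at 1.05 Å (bond order 0.40), H6-C6 at 1.50 Å (bond order 0.46) and C11-H11 at 1.46 Å (bond order 0.49). On the mean the three forming and breaking bonds have come 46% of their way at the saddle point; the 45 steps of its class computed alike show a median of 47%, eight of ten between 46% and 48%: this step lies at the lower edge of that span. These steps split at their median reaction energy, -3.4 kcal/mol: the more downhill half has its saddle points at a median of 46%, the other half at 48%: in this class the bonds have come less far at the saddle points of the more downhill steps; this step is of the more downhill half. The 87 classes computed alike, cut in three by their median reaction energies: in the most downhill third (-107.9 kcal/mol to -31.5 kcal/mol) the classes' saddle points lie at a median of 27%, in the middle third at 39%, in the third at the uphill end (-9.5 kcal/mol to +39.7 kcal/mol) at 51%; this step's class, at -3.4 kcal/mol, is of the last third; for related steps textbooks know this direction, the more downhill the earlier the saddle point, as the Hammond postulate.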